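In `CN(C)C(=O)[C:4]1=[CH:6][CH2:5]N(C)[CH2:1]1>>CN(C)C(=O)[c:4]1[cH:6][cH:5]n(C)[cH:1]1.[H][H]` the groups near the reacting atoms can be read straight off the drawing: the ring nitrogen carries a methyl group and is bonded to both C1 and C5, and C4, next to C1, carries a dimethylamide group through its carbonyl carbon.

The step drawn here, read from left to right, is a loss of dihydrogen from a five-membered ring (a 1,4-elimination across the ring).

The starting material `CN1[CH2:5][CH:6]=[C:4](C(=O)N(C)C)[CH2:1]1` is a dihydropyrrole. Going round the ring from the nitrogen, one meets C1, C4, C6 and C5, and then the nitrogen again. C1 and C5 are the two methylene carbons of the ring, each bonded to the nitrogen and each bearing two hydrogens; the ones that leave are called H1 on C1 and H5 on C5. C4 and C6 are the two alkene carbons, joined by the one double bond of the ring. C6 bears a single hydrogen, and C4 bears the amide group in place of a hydrogen. C1 therefore stands beside the substituted alkene carbon, and C5 beside the other one.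

Two bonds break, C1-H1 and H5-C5, and one bond forms between the two hydrogens, H5-H1. Inside the ring, C6-C4 drops to a single bond, while C4-C1 and C5-C6 each rise to a double bond. The product `CN(C)C(=O)[c:4]1[cH:6][cH:5]n(C)[cH:1]1` is a pyrrole whose C1 and C5 each bear one hydrogen, and the two named hydrogens leave as dihydrogen, `[H][H]`.

Gas phase, electronic energies, barriers from the reactant at its lowest located minimum; the geometries come from B3LYP-D3(BJ)/def2-SVP. From B3LYP-D3(BJ)/def2-SVP to ωB97M-V/def2-TZVP this step's barrier goes from 44.7 kcal/mol to 47.2 kcal/mol: by +2.5 kcal/mol. Eight of ten of the 149 steps of its class computed alike show a move between +2.2 kcal/mol and +3.6 kcal/mol, with a median of +2.8 kcal/mol: this step lies inside that span. Add the class's median to a barrier at B3LYP-D3(BJ)/def2-SVP: in eight of ten or more of these steps the sum lay within 0.8 kcal/mol of the barrier at ωB97M-V/def2-TZVP; on a next step of the class allow for as much. On this step itself 44.7 kcal/mol with the median added gives 47.5 kcal/mol, 0.3 kcal/mol from the 47.2 kcal/mol at ωB97M-V/def2-TZVP: within that allowance.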